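Question: for the step `C1N[C:7](=[O:4])N[CH2:1]1>>C1N[C@:7]2([OH:4])N[C@H:1]12`, how high is the barrier, how long are the changing bonds at the saddle point, and where on the path does the saddle point lie?

The forecaster could see the two drawn structures, the list of bonds that change, and the level and medium asked for. It could see no energy, no length and no bond order from the calculation.

The structures themselves say this. The reactant `[O:4]=[C:7]1NC[CH2:1]N1` is a ring of five atoms in which the carbonyl carbon C7 stands between two nitrogen atoms, and C1 is a ring carbon attached to one of these nitrogens. In the product `[OH:4][C@:7]12NC[C@H:1]1N2` the bond C7-C1 forms across the ring. The bond C1-H1 breaks, and the bond O4-H1 forms. The bond O4-C7 drops to a single bond, so the carbonyl group becomes a hydroxyl group on C7. The new bond closes a ring of three atoms made of C1, C7 and the nitrogen between them, and this ring shares the new bond with a ring of four atoms. The reacting atoms C1, H1, O4 and C7 form a ring of four atoms at the transition state.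

The forecaster reasoned that the delocalization of both nitrogen lone pairs into the carbonyl group would be destroyed entirely in this step. It reasoned that the hydrogen would have to travel from a saturated carbon to an oxygen that is not its neighbour, and that the carbon framework would have to buckle to bring C1 toward C7. In the forecaster's view the neighbouring methylene group and the two nitrogens would offer no help in making C1 give up its hydrogen. The forecaster concluded that the barrier should stand above those of ordinary pericyclic or tautomerization steps. The forecaster expected the product to lie high in energy, and it inferred that the transition state should look like the product and come late. The forecaster pictured the new carbon-carbon bond as already developed but longer than a normal single bond. It expected the bond from carbon to hydrogen to be stretched past the midpoint of its breaking while the oxygen closed in.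

Now the calculation, geometry before energy. The saddle point has lengths of 1.67 Å for C7-C1 and 1.34 Å for O4-H1 and 1.66 Å for C1-H1 at the transition state. For reference, the path starts with C1-H1 at 1.11 Å at the reactant end of the path and finishes with C7-C1 at 1.49 Å at the product end of the path. The motion across the saddle point belongs to a single imaginary frequency of 2000i cm-1. Within that mode, of the stretching of the three forming and breaking bonds in the imaginary mode, C1-H1 makes up 52%, and of the stretching of the three forming and breaking bonds in the imaginary mode, C7-C1 makes up 1%.

How far has each bond come? In what follows, by bond order is meant the Wiberg bond order in the IAO basis, by charge the IAO charge, at B3LYP-D3(BJ)/def2-SVP. For the bond that closes the small ring, C7-C1 has made 53% of its change in bond order at the transition state. For the bond from carbon to hydrogen, C1-H1 has made 78% of its change in bond order, and for the bond from oxygen to hydrogen, O4-H1 has made 31% of its change in bond order. As an overall measure, on average the three forming and breaking bonds stand at 54% of their change in bond order. The calculation also gives a synchronicity of 0.78 at the transition state, and the path has a single stage. The hydrogen in flight carries 0.37 e on H1 at the transition state, against 0.11 e on H1 at the reactant end of the path.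

Then the energies. Throughout, energies are given in electronic energy at ωB97M-V/def2-TZVP//B3LYP-D3(BJ)/def2-SVP in the gas phase, unless something else is named, and a barrier is counted from the minimum at the reactant end of the path. The calculation gives a barrier of 133.8 kcal/mol in electronic energy above the minimum at the reactant end of the path at ωB97M-V/def2-TZVP//B3LYP-D3(BJ)/def2-SVP in the gas phase. Across the whole step it gives a reaction energy of 68.2 kcal/mol in electronic energy between the minima at the two ends of the path at ωB97M-V/def2-TZVP//B3LYP-D3(BJ)/def2-SVP in the gas phase.

The verdicts go item by item. On the barrier: the blind forecast of 98.0 kcal/mol for the barrier in electronic energy above the minimum at the reactant end of the path at ωB97M-V/def2-TZVP//B3LYP-D3(BJ)/def2-SVP in the gas phase came out 35.8 kcal/mol too low. On the ring-closing bond: the blind forecast of 1.85 Å for C7-C1 at the transition state came out 0.18 Å too long. On the breaking bond: the forecast of 1.35 Å for C1-H1 came out 0.31 Å too short. On the place of the saddle point: the blind forecast that the transition state would be late does not hold: the saddle point is central.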